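In `COC(=O)[CH:4]=[N+:9]=[N-:7].CC[C:3](C)=[S:1]>>CC[C@:3]1(C)[N:7]=[N:9][C@@H:4](C(=O)OC)[S:1]1`, the bonds to be made are C4-S1 and N7-C3, and no bond breaks outright: C4-N9 and S1-C3 each drop to a single bond. As drawn, from left to right, this step is a 1,3-dipolar cycloaddition of a diazo compound to a thiocarbonyl group. One reactant, `COC(=O)[CH:4]=[N+:9]=[N-:7]`, is methyl diazoacetate. Its carbon C4 carries one hydrogen atom and the methyl ester group and is joined by a double bond to N9, the central nitrogen atom, which bears a formal positive charge. The terminal nitrogen atom N7 is joined to N9 alone and bears the formal negative charge. The other reactant, `CC[C:3](C)=[S:1]`, is a thioketone: C3 carries a methyl group and an ethyl group, and a double bond joins it to the sulfur atom S1, which has no other neighbour. Neither C3 nor S1 carries a formal charge. The new bonds pair the ends of the two reacting units crosswise: the carbon end of the diazo unit, C4, bonds to sulfur, and its nitrogen end, N7, bonds to carbon. The opposite pairing, with C4 on C3 and N7 on S1, is not the one drawn here. The link N9-N7 is drawn as a double bond on both sides of the arrow. The product is a five-membered ring of C3, N7, N9, C4 and S1 that carries no formal charges. C3 now bears N7 and S1 beside its methyl and ethyl groups, C4 bears N9 and S1 beside its hydrogen atom and ester group, and both carbon atoms are drawn as stereocentres. The geometries come from B3LYP-D3(BJ)/def2-SVP; the barriers, electronic energies in the gas phase, count from the separated molecules. This step's barrier reads 5.3 kcal/mol at B3LYP-D3(BJ)/def2-SVP and 9.1 kcal/mol at B3LYP-D3(BJ)/def2-TZVP, a move by +3.8 kcal/mol. That move has a median of +2.9 kcal/mol in its class (30 steps computed alike) and runs from +1.9 kcal/mol to +3.8 kcal/mol in eight of ten: this step lies at the upper edge of that span. What to allow for on a next step of this class computed alike: 1.0 kcal/mol around the barrier at B3LYP-D3(BJ)/def2-SVP with the class's median added, as in eight of ten or more of these steps. For this step too the sum came within the allowance: 8.2 kcal/mol, 0.9 kcal/mol from its barrier at B3LYP-D3(BJ)/def2-TZVP; without the median added the miss is 3.8 kcal/mol; this step is itself among the 30 steps counted.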